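`COc1ccc([N:8]=[N+:4]=[N-:9])cc1.C1[CH:1]=[CH:3]1`

What has to change for these two molecules to become one? Two bonds form, N8-C1 and N9-C3. Nothing as drawn breaks. The partners are the azide `COc1ccc([N:8]=[N+:4]=[N-:9])cc1`, whose three nitrogens N8, N4 and N9 stand in a row on a ring that also carries a methoxy group, and the three-membered ring `[CH:3]1=[CH:1]C1`, whose double bond joins C1 and C3. With labels the step reads `COc1ccc([N:8]=[N+:4]=[N-:9])cc1.C1[CH:1]=[CH:3]1>>COc1ccc([N:8]2[N:4]=[N:9][C@H:3]3C[C@@H:1]23)cc1`. In the product `COc1ccc([N:8]2[N:4]=[N:9][C@H:3]3C[C@H:1]32)cc1` N8 is joined to C1 and N9 to C3. C1-C3 drops to a single bond. N8-N4 drops to a single bond as well. At the saddle point the reacting atoms N8, N4, N9, C3 and C1 form a ring of five atoms.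

A sceptic asks next what a barrier for this step means before any value is accepted. From which zero is it counted, in which kind of energy, and where were the geometries found? Here the convention must be fixed: energies are given in electronic energy at B3LYP-D3(BJ)/def2-SVP in the gas phase, unless something else is named, and a barrier is counted from the separated molecules.

How high is the barrier at the geometry's own level, and what do the other levels give for the same step? For this cycloaddition, the barrier in electronic energy above the separated molecules in the gas phase, always with the saddle point and the minima on both sides as optimised at B3LYP-D3(BJ)/def2-SVP, comes to 9.0 kcal/mol at B3LYP-D3(BJ)/def2-SVP, 14.5 kcal/mol at B3LYP/def2-SVP, 11.3 kcal/mol at PBE0-D3(BJ)/def2-TZVP and 13.8 kcal/mol at ωB97X-D/6-311+G(d,p).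

What does each level say about the energy between the two sides? The geometry's own level yields a reaction energy in electronic energy between the separate, relaxed molecules of the two sides at B3LYP-D3(BJ)/def2-SVP in the gas phase that comes to -53.7 kcal/mol. The second level in the row brings a reaction energy in electronic energy between the separate, relaxed molecules of the two sides at B3LYP/def2-SVP//B3LYP-D3(BJ)/def2-SVP in the gas phase that comes to -48.0 kcal/mol. Next comes a reaction energy in electronic energy between the separate, relaxed molecules of the two sides at PBE0-D3(BJ)/def2-TZVP//B3LYP-D3(BJ)/def2-SVP in the gas phase that comes to -57.8 kcal/mol. The remaining level has a reaction energy in electronic energy between the separate, relaxed molecules of the two sides at ωB97X-D/6-311+G(d,p)//B3LYP-D3(BJ)/def2-SVP in the gas phase that comes to -56.9 kcal/mol.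

Now the differences, each against the geometry's own level. What is the share of the dispersion term in the barrier? The calculation finds that at B3LYP-D3(BJ)/def2-SVP, in electronic energy, the D3(BJ) dispersion term lowers the barrier, counted from the separated molecules, by 5.6 kcal/mol. Which way does the next level differ, and by how much? For N8-C1 and N9-C3 at this saddle point, in electronic energy in the gas phase, the change from B3LYP-D3(BJ)/def2-SVP to PBE0-D3(BJ)/def2-TZVP//B3LYP-D3(BJ)/def2-SVP raises the barrier, counted from the separated molecules, by 2.3 kcal/mol. And the remaining level? Here, in electronic energy in the gas phase, the change from B3LYP-D3(BJ)/def2-SVP to ωB97X-D/6-311+G(d,p)//B3LYP-D3(BJ)/def2-SVP raises the barrier, counted from the separated molecules, by 4.8 kcal/mol.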